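`C[CH:2]=[CH2:8].N[CH:6](N)[NH2:7]`

Which bonds have to be made and broken at C2, C8, C6 and N7 in `C[CH:2]=[CH2:8].N[CH:6](N)[NH2:7]>>N[C:6](N)=[NH:7].C[CH2:2][CH3:8]`? Two carbon-hydrogen bonds form, a carbon-hydrogen bond breaks, a hydrogen-nitrogen bond breaks, a carbon-nitrogen single bond becomes a double bond and a carbon-carbon double bond becomes a single bond: this step and the other members of its class, steps that start from two molecules, taken from a public data set and computed anew, share this pattern of bonds. The sorting looks at the changing bonds and at which of them share an atom, at nothing beyond in the molecules; the members hold up to 10 non-hydrogen atoms. Start with what you have on each side. The first molecule is propene: the double bond joins C2 and C8, C2 carries the methyl group and one hydrogen, and C8 is the methylene end. The second molecule is triaminomethane. Its C6 bears H6, two amino groups and N7, a third amino nitrogen, which holds H7 and one further hydrogen. Where do H6 and H7 end up? On the two carbons of the propene double bond: C2-H6 and C8-H7 form in the same step in which H6-C6 and H7-N7 break. And what happens between the heavy atoms? C6-N7 rises to a double bond, and C2-C8 drops to a single bond. At the saddle point the reacting atoms C2, H6, C6, N7, H7 and C8 form a ring of six atoms. What is new in the products? One is guanidine, where C6 bears three nitrogens and N7 has one hydrogen on its new double bond to C6. The other is propane: C2 now bears the former H6 beside its original hydrogen, and C8 has become a methyl group through the former H7. Electronic energies in the gas phase, barriers from the separated molecules; both levels on geometries from B3LYP-D3(BJ)/def2-SVP. From B3LYP-D3(BJ)/def2-SVP to ωB97M-V/def2-TZVP this step's barrier goes from 33.4 kcal/mol to 45.2 kcal/mol: by +11.8 kcal/mol. For that change the class's median is +10.6 kcal/mol over 62 steps computed alike; eight of ten lie between +9.3 kcal/mol and +12.2 kcal/mol; this step lies inside that span. What carries over to a next step computed alike is the barrier at B3LYP-D3(BJ)/def2-SVP plus the class's median, with an allowance of 1.6 kcal/mol, as an estimate of the barrier at ωB97M-V/def2-TZVP: in the class itself that held for eight of ten or more of the steps. If nothing is added, this step's barrier at B3LYP-D3(BJ)/def2-SVP is 11.8 kcal/mol off the one at ωB97M-V/def2-TZVP; the class's median added gives a sum of 44.0 kcal/mol, 1.2 kcal/mol away: within the allowance. This step belongs to the 62 steps counted.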